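Here is the step as drawn: `C/[N:9]=[N+:2](\C)[N-:6]C1CC1.Cl[C:8]#[CH:5]>>C[N:9]1[N:2](C)[N:6](C2CC2)[CH:5]=[C:8]1Cl`. The forecaster thought at once of a ring of five atoms closing across a triple bond. As drawn, from left to right, this step is a 1,3-dipolar cycloaddition of an azimine to an alkyne. Partner A is `C/[N:9]=[N+:2](\C)[N-:6]C1CC1`, which bears N2, N6 and N9, and partner B is `[CH:5]#[C:8]Cl`, which bears C5 and C8.

Read the drawing with me before we go any further. In partner A the chain of three nitrogens runs N9, N2, N6. N9 carries a methyl group and is drawn with a double bond to N2. N2 carries the second methyl group and the formal positive charge. N6 carries the cyclopropyl group and the formal negative charge. In partner B the triple bond joins C8, the carbon with the chlorine, to C5, the carbon with the hydrogen. Which bonds must form? Two of them, N9-C8 and N6-C5. The drawn product is a five-membered ring with N9, N2 and N6 in a row and a double bond between C5 and C8. The drawn N9-N2 double bond drops to a single bond.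

How would you rank the two ends of partner A? The forecaster reasoned that N6 should be the most nucleophilic end, since it bears the formal negative charge. And partner B? The forecaster reasoned that the lone pairs of chlorine would feed into the triple bond, and it judged C5 the more electron-rich carbon and C8 the more electrophilic one. The forecaster expected some imbalance between the two contacts from this pairing of ends. It expected N6-C5 to be the shorter contact at the transition state and N9-C8 the longer one.

How high should the climb be? The forecaster thought that partner A should be a fairly reactive dipole with a weak nitrogen-nitrogen pi system. The forecaster judged partner B a small alkyne without hindrance. The forecaster inferred its figure for the barrier from those two judgements. And what should the transition state look like? The forecaster reasoned that a strongly exothermic ring closure would push it early.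

Now you put the pencil down and open the calculation. The saddle point it locates has a single imaginary frequency of 409i cm-1, and the path has a single stage. Start with the contact at the carbon that bears the chlorine. The optimised structure has an N9-C8 distance of 2.13 Å at the transition state. The forecast of 2.40 Å for N9-C8 came out 0.27 Å too long. Next comes the contact at the carbon that bears the hydrogen, where the structure shows an N6-C5 distance of 2.23 Å. The forecast of 2.15 Å for N6-C5 came out 0.08 Å too short, which counts as a hit. Set side by side, N9-C8 at the transition state, 2.13 Å, is shorter than N6-C5, 2.23 Å. The forecast that N6-C5 would be the shorter contact does not hold. Where do these contacts end up? The path ends with an N9-C8 distance of 1.40 Å at the product end of the path and an N6-C5 distance of 1.45 Å.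

How far have the two bonds come at the saddle point? One definition belongs here: by bond order is meant the Wiberg bond order in the IAO basis, by charge the IAO charge, at B3LYP-D3(BJ)/def2-SVP. The saddle point carries N9-C8 with a bond order of 0.34 at the transition state and N6-C5 with a bond order of 0.30. Count the progress bond by bond: N9-C8 has covered 31% of the way to its product bond order, and N6-C5 has covered 29% of the way to its product bond order. The two forming bonds have made 30% of their change in bond order on average. The blind forecast that the transition state would be early holds: the saddle point is early.

What about the balance between the two? N9-C8 and N6-C5 are about equally far along at the transition state, with a synchronicity of 0.98 at the transition state. And the motion across the saddle? Of the stretching of the two forming bonds in the imaginary mode, N9-C8 makes up 54%. What of the bonds that were there from the start? The saddle point also holds N9-N2 with a bond order of 1.29 at the transition state, N2-N6 with a bond order of 1.32 and C8-C5 with a bond order of 2.46.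

Now you can ask for energies. What follows is electronic energy at ωB97M-V/def2-TZVP on geometries from B3LYP-D3(BJ)/def2-SVP in the gas phase wherever nothing else is named, with each barrier counted from the complex of the two partners. The step as a whole comes with a reaction energy in electronic energy between the minima at the two ends of the path at ωB97M-V/def2-TZVP//B3LYP-D3(BJ)/def2-SVP in the gas phase that comes to -50.4 kcal/mol. What goes into the climb? The 13.3 kcal/mol of electronic energy to distort partner A, the 13.4 kcal/mol of electronic energy to distort partner B and the electronic interaction energy of -16.7 kcal/mol between them add up to the barrier of 10.0 kcal/mol in electronic energy above the separated molecules at B3LYP-D3(BJ)/def2-SVP in the gas phase. Compare the two partners: the electronic distortion energy of partner A at B3LYP-D3(BJ)/def2-SVP in the gas phase, 13.3 kcal/mol, and that of partner B, 13.4 kcal/mol, are about the same. Now return to the complex as the starting point, and the step has a barrier in electronic energy above the complex of the two partners at ωB97M-V/def2-TZVP//B3LYP-D3(BJ)/def2-SVP in the gas phase that comes to 19.1 kcal/mol. The blind forecast of 14.0 kcal/mol for the barrier in electronic energy above the complex of the two partners at ωB97M-V/def2-TZVP//B3LYP-D3(BJ)/def2-SVP in the gas phase came out 5.1 kcal/mol too low.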